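A: One group changes between the two structures. The cyclobutyl member, `CC[C@@:5]1(C2CCC2)[CH2:1][C:4](=O)[O:3]1`, carries a cyclobutyl group on C5, and the 2-methoxyphenyl member, `CC[C@@]1(c2ccccc2OC)CC(=O)O1`, carries a 2-methoxyphenyl group on that same atom.

B: Is C5 a bystander or a reacting atom?

A: A reacting atom. In `CC[C@@:5]1(C2CCC2)[CH2:1][C:4](=O)[O:3]1>>CC[C:5](C1CCC1)=[O:3].O=[C:4]=[CH2:1]` C1-C5 breaks and O3-C4 breaks; C5 ends as the carbonyl carbon of `CCC(=O)C1CCC1`, while C1 and C4 leave as `C=C=O`. The 2-methoxyphenyl member opens in the same way, to `CCC(=O)c1ccccc1OC` and the same second product. The varied group stands directly on an atom that loses a bond.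

B: Then two things are open. How high is the barrier for each member, and what happens at each transition state to the bond on C5?

A: Energies now. Barriers are counted from the reactant at its lowest located minimum; unless something else is named they are given in electronic energy, in the gas phase, at ωB97M-V/def2-TZVP//B3LYP-D3(BJ)/def2-SVP. From the 2-methoxyphenyl member to the cyclobutyl member the barrier in electronic energy above the reactant at its lowest located minimum at ωB97M-V/def2-TZVP//B3LYP-D3(BJ)/def2-SVP in the gas phase goes down by 1.1 kcal/mol, from 56.2 kcal/mol to 55.1 kcal/mol.

B: C1-C5 carries the varied group at its C5 end. How long is that bond at each saddle point?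

A: C1-C5 at the transition state of the 2-methoxyphenyl member, 2.45 Å, is longer than that bond at the transition state of the cyclobutyl member, 2.36 Å.

B: Next O3-C4, the other bond that breaks?

A: O3-C4 at the transition state of the 2-methoxyphenyl member, 1.57 Å, is shorter than that bond at the transition state of the cyclobutyl member, 1.68 Å.

B: By bond order is meant the Wiberg bond order in the IAO basis, by charge the IAO charge, at B3LYP-D3(BJ)/def2-SVP. For the 2-methoxyphenyl member, which of the two breaking bonds has come further?

A: At the transition state of the 2-methoxyphenyl member, O3-C4 is less advanced than C1-C5.

B: Where does each saddle point stand along the path?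

A: The transition state is central in both members.

B: Now the charges. C5 carries the group; what does it hold at each saddle point?

A: The charge on C5 at the transition state of the 2-methoxyphenyl member, 0.34 e, is more negative than that at the transition state of the cyclobutyl member, 0.37 e. The oxygen bonded to C5 appears too: the saddle points show O3 with a charge of -0.39 e at the transition state of the cyclobutyl member and O3 with a charge of -0.37 e at the transition state of the 2-methoxyphenyl member. The two members are about the same in the charge on C1 and the charge on C4, all at the transition state.

B: Where does the step end for each member?

A: The reaction energy in electronic energy between the separate, relaxed molecules of the two sides at ωB97M-V/def2-TZVP//B3LYP-D3(BJ)/def2-SVP in the gas phase for the 2-methoxyphenyl member, 30.6 kcal/mol, and that for the cyclobutyl member, 29.7 kcal/mol, are about the same.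

B: And the barriers at the level used for the geometries?

A: The barrier in electronic energy above the reactant at its lowest located minimum at B3LYP-D3(BJ)/def2-SVP in the gas phase for the cyclobutyl member, 50.4 kcal/mol, is higher than that for the 2-methoxyphenyl member, 48.5 kcal/mol.

B: Does the O3-C4 distance at the transition state go along with the barrier in this pair?

A: In this pair the lower barrier in electronic energy above the reactant at its lowest located minimum at ωB97M-V/def2-TZVP//B3LYP-D3(BJ)/def2-SVP in the gas phase goes with the longer O3-C4 distance at the transition state.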